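Notes to self on this step. The forecaster had the structures, the bonds that change, the level and the medium. It had no number from the calculation: no energy, no length, no charge.

Here is the step: `CC(C)(C)[N+:3](=[CH2:1])[O-:7].FC[C:8]#[CH:5]>>CC(C)(C)[N:3]1[CH2:1][C:8](CF)=[CH:5][O:7]1`. As drawn, from left to right, this step is a 1,3-dipolar cycloaddition of a nitrone to an alkyne. Partner A is `[CH2:1]=[N+:3]([O-:7])C(C)(C)C`, which bears C1, N3 and O7, and partner B is `[CH:5]#[C:8]CF`, which bears C5 and C8.

Reading the drawing: partner A has a tert-butyl group on N3, C1 is a methylene end, N3 holds the formal positive charge and O7 the formal negative one. In partner B the fluoromethyl group stands on C8, and C5 is the terminal alkyne carbon with its hydrogen. C1-C8 forms and O7-C5 forms, so C1 ends up on the substituted alkyne carbon and O7 on the terminal one. The product ring has five atoms: N3, C1, C8, C5 and O7. C8-C5 goes from a triple bond to a double bond, and C1-N3 drops to a single bond.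

The forecaster reasoned that the fluoromethyl group would lower the empty orbital of the alkyne. It thought this should make the addition somewhat easier than with a plain alkyl group. The forecaster argued that attack of C1 at the substituted C8 would cost something against the other orientation. It assumed that the tert-butyl group would stiffen the approach and add little to the barrier. The forecaster mistook C1 for the nucleophilic end, which in a nitrone is the oxygen, and reasoned from this that C1 would lead the attack, so that C1-C8 should be the more advanced bond and O7-C5 the longer one. The forecaster pictured both forming bonds as still extended and the alkyne as only partly bent toward its product shape. It assumed a fairly exothermic reaction. The forecaster concluded that the transition state would be central.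

Now the calculation. What follows is electronic energy at M06-2X/def2-TZVP on geometries from B3LYP-D3(BJ)/def2-SVP in the gas phase, with each barrier counted from the separated molecules, wherever nothing else is named. Across the step the calculation finds a -50.2 kcal/mol reaction energy between the separate, relaxed molecules of the two sides, in electronic energy at M06-2X/def2-TZVP//B3LYP-D3(BJ)/def2-SVP in the gas phase. The path runs in one stage.

The saddle point can be taken apart into the price of bending each partner and what the bent partners give back. The 11.8 kcal/mol of electronic energy to distort partner A, the 10.3 kcal/mol of electronic energy to distort partner B and the electronic interaction energy of -17.3 kcal/mol between them add up to the barrier of 4.8 kcal/mol in electronic energy above the separated molecules at B3LYP-D3(BJ)/def2-SVP in the gas phase. For the height across the levels of theory, keeping the structures of the saddle point and of the minima on both sides as B3LYP-D3(BJ)/def2-SVP gave them, the barrier in electronic energy above the separated molecules in the gas phase is 4.8 kcal/mol at B3LYP-D3(BJ)/def2-SVP, 9.9 kcal/mol at M06-2X/6-311+G(d,p), 3.5 kcal/mol at PBE0-D3(BJ)/def2-SVP, 8.4 kcal/mol at PBE0-D3(BJ)/def2-TZVP and 11.5 kcal/mol at M06-2X/def2-TZVP. The blind forecast of 16.5 kcal/mol for the barrier in electronic energy above the separated molecules at M06-2X/def2-TZVP//B3LYP-D3(BJ)/def2-SVP in the gas phase was 5.0 kcal/mol too high.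

Next the frontier orbitals of the separate partners. Partner A has the HOMO of partner A at -6.0 eV at B3LYP-D3(BJ)/def2-SVP and the LUMO of partner A at -0.6 eV at B3LYP-D3(BJ)/def2-SVP. Partner B has the HOMO of partner B at -7.8 eV at B3LYP-D3(BJ)/def2-SVP and the LUMO of partner B at 0.1 eV at B3LYP-D3(BJ)/def2-SVP. The gap from the HOMO of partner B to the LUMO of partner A at B3LYP-D3(BJ)/def2-SVP, 7.2 eV, is larger than the gap from the HOMO of partner A to the LUMO of partner B at B3LYP-D3(BJ)/def2-SVP, 6.1 eV.

Now the geometry of the saddle point. The optimised structure has a C1-C8 distance of 2.19 Å at the transition state. The forecast of 2.20 Å for C1-C8 was 0.01 Å too long, which counts as a hit. On the oxygen side there is an O7-C5 distance of 2.06 Å. The forecast of 2.30 Å for O7-C5 was 0.24 Å too long. For scale, the path ends with a C1-C8 distance of 1.51 Å at the product end of the path and an O7-C5 distance of 1.35 Å.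

Charges are IAO charges and bond orders are Wiberg bond orders in the IAO basis, at B3LYP-D3(BJ)/def2-SVP. Of the bonds already drawn in the partners, the saddle point has C1-N3 with a bond order of 1.42 at the transition state, C8-C5 with a bond order of 2.46 and N3-O7 with a bond order of 1.22. Between the partners, partner A has given up 0.07 e of charge at the transition state, and partner B has taken up 0.07 e of charge at the transition state.

How far have the two new bonds come? The bond order of C1-C8 at the transition state, 0.34, and that of O7-C5, 0.35, are about the same. C1-C8 has made 33% of its change in bond order at the transition state, and O7-C5 has made 31% of its change in bond order. On average the two forming bonds stand at 32% of their change in bond order. The saddle point has a synchronicity of 0.97 at the transition state.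

And the place of the saddle point on the path? The blind forecast that the transition state would be central does not hold: the saddle point is early.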